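`C1CC1[C:2](=[CH2:8])[CH2:7][S:5][C:6]#[N:9]`

Two methylene carbons, C7 and C8, are bonded to C2, which also carries a cyclopropyl ring, in the step `C1CC1[C:2](=[CH2:8])[CH2:7][S:5][C:6]#[N:9]>>C1CC1[C:2]([CH2:8][N:9]=[C:6]=[S:5])=[CH2:7]`. As drawn, from left to right, this step is a [3,3]-sigmatropic rearrangement of an allylic cyanate or thiocyanate to an isocyanate or isothiocyanate. The reactant `[CH2:8]=[C:2]([CH2:7][S:5][C:6]#[N:9])C1CC1` is an allylic thiocyanate: C7 carries S5, S5 is bonded to C6, and C6 is joined to N9 by a triple bond, while C2 and C8 share the carbon-carbon double bond, with C8 a terminal methylene. The product `[CH2:7]=[C:2]([CH2:8][N:9]=[C:6]=[S:5])C1CC1` is an allylic isothiocyanate. The N9-C8 bond forms and the S5-C7 bond breaks. C2-C8 drops to a single bond, C7-C2 rises to a double bond, C6-S5 rises to a double bond, and N9-C6 changes from triple to double. At the saddle point the reacting atoms form a ring of six atoms. The structures are the gas-phase ones throughout, and a solvent model is laid on them in single-point calculations; barriers are heights above the reactant at its lowest located minimum; the level is B3LYP-D3(BJ)/def2-SVP throughout, and the kind of energy is electronic. This step has a barrier of 19.1 kcal/mol in a conductor-like polarizable continuum model of acetonitrile and one of 17.8 kcal/mol in the SMD (solvation model based on density) continuum model of acetonitrile: the change of model shifts the barrier by -1.3 kcal/mol. Taking the 384 counted steps of the class together, the shift of the barrier has -0.7 kcal/mol as its median and -1.3 kcal/mol to -0.3 kcal/mol as the span of eight in ten; this step belongs to those counted and lies at the lower edge of that span. For a further step that belongs to this class, the barrier in the SMD model of acetonitrile is estimated as the one in the conductor-like model of acetonitrile less 0.7 kcal/mol; the margin that goes with the estimate is 0.6 kcal/mol (so far does the span reach from its median); that margin is on the change of model alone; with 0.6 kcal/mol of margin on 0.7 kcal/mol, eight cases of ten share the sign of the shift, while its size runs from -1.3 kcal/mol to -0.3 kcal/mol. With this step's own numbers the rule reads 19.1 kcal/mol less 0.7 kcal/mol, or 18.4 kcal/mol, beside 17.8 kcal/mol computed in the SMD model of acetonitrile, a distance of 0.6 kcal/mol, inside the margin; with nothing taken off the gap would be 1.3 kcal/mol. On the same geometries the more reliable ωB97M-V/def2-TZVP puts this step's gas-phase barrier 8.4 kcal/mol higher than B3LYP-D3(BJ)/def2-SVP does.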